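`C/[N:9]=[N+:2](\C)[N-:5]C(=O)C(F)(F)F.FC(F)(F)[C:4]#[CH:7]>>C[N:9]1[N:2](C)[N:5](C(=O)C(F)(F)F)[CH:7]=[C:4]1C(F)(F)F`

`C/[N:9]=[N+:2](\C)[N-:5]C(=O)C(F)(F)F.C[C:4]#[CH:7]>>C[N:9]1[N:2](C)[N:5](C(=O)C(F)(F)F)[CH:7]=[C:4]1C`

The pair shown is made of two reactions of a single class: from left to right as drawn, a 1,3-dipolar cycloaddition of an azimine to an alkyne each time.

The one change between the two drawings is the group on C4: a trifluoromethyl group in the trifluoromethyl member, a methyl group in the methyl member. Each left-hand side holds two separate molecules. One is the same azimine in both members, an open chain of three nitrogens, N9, N2 and N5. N9 carries a methyl group and is double-bonded to N2, which carries a methyl group and a formal plus charge; N5 carries the formal minus charge and a trifluoroacetyl group. The other molecule is the alkyne, with the triple bond C4-C7, a hydrogen on C7 and the varied group on C4. Each right-hand side is one molecule, built on a five-membered ring of N9, N2, N5, C7 and C4. Two bonds are new on that side: N9-C4 forms and N5-C7 forms, joining the two ends of the nitrogen chain to the two alkyne carbons. N9-N2 drops to a single bond. C4-C7 is a triple bond on the left and a double bond on the right. The formal charges on N2 and N5 are gone. The varied group stands on C4 on both sides, directly on an atom whose bonds change. On the right-hand side C4 is a ring carbon bonded to N9 and C7, with the group attached to it.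

A reaction energy is, for both members, the difference between the separate, relaxed molecules of the two sides, left-hand side subtracted from right-hand side; reactants and products keep the structures optimised at B3LYP-D3(BJ)/def2-SVP, at whichever level their energy is computed; the reaction energies compared are electronic ones, for the gas phase; which member has the lower, that is the more negative, reaction energy is said only for differences above 1.0 kcal/mol.

At M06-2X/def2-TZVP, -63.0 kcal/mol is computed as the reaction energy of the trifluoromethyl member, -57.8 kcal/mol as that of the methyl member: the trifluoromethyl member is lower in reaction energy by 5.2 kcal/mol.

The trifluoromethyl member's reaction energy at ωB97M-V/def2-TZVP amounts to -65.2 kcal/mol, the methyl member's to -59.7 kcal/mol; the trifluoromethyl member's reaction energy is the lower of the two, by 5.5 kcal/mol.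

Subtracting the trifluoromethyl member's reaction energy from the methyl member's gives the energy of a formal exchange: the methyl member's reaction forwards, the trifluoromethyl member's backwards.

On going from M06-2X/def2-TZVP to ωB97M-V/def2-TZVP the reaction energy of the trifluoromethyl member shifts by -2.2 kcal/mol, the one of the methyl member by -1.9 kcal/mol; that takes the difference from +5.2 kcal/mol to +5.5 kcal/mol: a change of 0.3 kcal/mol.

Within the class (570 counted pairs from 377 reactions), signs aside, the median is 2.8 kcal/mol for a reaction energy's shift and 0.3 kcal/mol for a difference's change, and 0.7 kcal/mol bounds the change in eight pairs out of ten; ranking is possible at M06-2X/def2-TZVP for 473 pairs: at ωB97M-V/def2-TZVP the ranking comes out the same in 444, opposite in none, too close to call in 29; this pair was itself counted.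

On a further pair from this class, the difference at M06-2X/def2-TZVP serves as the estimate at ωB97M-V/def2-TZVP, to within 0.7 kcal/mol eight times out of ten; the ranking is kept in 444 of 473 ranked pairs; one reaction energy alone shifts by 2.8 kcal/mol in the median, at least double the 0.3 kcal/mol of a difference; the accuracy of either level is not what these counts test.

The rule, applied to this pair, misses by 0.3 kcal/mol, within the 0.7 kcal/mol allowed; the ranking is the same both times: the trifluoromethyl member lies lower at M06-2X/def2-TZVP and at ωB97M-V/def2-TZVP.

How often such an estimate holds was counted on some computed cases of the class; for further cases it may hold less often.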